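In the reaction `O=[C:9]=[CH:5]Br.FC[CH:2]=[O:7]>>O=[C:9]1[C@H:5](Br)[C@@H:2](CF)[O:7]1`, a bromine atom sits directly on C5, one carbon of the ketene, and a fluoromethyl group sits directly on C2, the carbonyl carbon of the aldehyde. Each of these two carbons also keeps its one hydrogen from start to finish. The other reacting carbon, C9, bears no substituent of its own beyond the unlabelled oxygen that it carries as drawn. The fluorine stands on the carbon next to C2, outside the set of labelled atoms.

Each reactant brings one double bond to the step. In `O=[C:9]=[CH:5]Br` that bond is C5-C9, one of the two cumulated double bonds at C9. In `[O:7]=[CH:2]CF` it is C2-O7, the carbonyl double bond of the aldehyde, and O7 carries nothing else.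

The product `O=[C:9]1[O:7][C@H:2](CF)[C@H:5]1Br` tells what has to happen to these atoms. The product holds a four-membered ring of three carbons and one oxygen, and it is a lactone. Reading round that ring as drawn gives C9, C5, C2, O7 and back to C9. C5-C2 forms between the two carbons that bear the substituents. The ring closes through the new bond C9-O7. The unlabelled oxygen stays outside the ring as the carbonyl oxygen on C9, and bromine and fluoromethyl end up on adjacent ring carbons, with the configuration at C5 and C2 defined in the drawing. No atom leaves, and no structure on either side bears a formal charge.

How high is the barrier to this ring, then?

Energies are electronic, at B3LYP-D3(BJ)/def2-SVP; the barrier is counted from the complex of the two partners; each number in a solvent rests on single points at the gas-phase geometries and is set against the gas phase; 0.5 kcal/mol or less counts as about the same. For this step the calculation gives a barrier of 21.7 kcal/mol in the gas phase. In the conductor-like model acetonitrile lowers the barrier by 1.8 kcal/mol and toluene lowers it by 0.9 kcal/mol. In SMD acetonitrile lowers the barrier by 2.8 kcal/mol and toluene lowers it by 1.4 kcal/mol. For acetonitrile SMD leaves the barrier 1.0 kcal/mol below the conductor-like model's, the larger of the two gaps between the models. The charges are IAO charges. The labelled atoms are C9, the central carbon of the ketene, C5, its carbon bearing bromine, C2, the aldehyde carbon, and O7, the aldehyde oxygen: C5-C2 and C9-O7 form, C5-C9 drops to a single bond, and C2-O7 drops to a single bond. At the transition state the labelled atoms bear about as much charge, signs aside, as at the reactant end of the path. Of every 100 steps computed alike whose labelled atoms bear about as much charge, signs aside, at the transition state, acetonitrile in the conductor-like model lowers the barrier in 55, leaves it about the same in 33 and raises it in 12: this step is one of the 55 with the lower barrier; in SMD acetonitrile lowers this step's barrier.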